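The nitrile sulfide `[S-:8][N+:2]#[C:1]C1OCCO1` carries a saturated five-membered ring with two oxygen atoms. The ring carbon between those two oxygen atoms is bonded to C1, and C1 is triply bonded to N2. N2 bears the formal positive charge, and S8, bonded to N2, bears the formal negative charge. The second molecule, `[N:4]#[C:6]c1cc(F)cc(F)c1`, has a cyano group whose carbon, C6, is attached to a benzene ring with two fluorine atoms, each meta to the cyano group; N4 is the terminal atom of that group. With labels on the reacting atoms, the step reads `C1COC([C:1]#[N+:2][S-:8])O1.Fc1cc(F)cc([C:6]#[N:4])c1>>Fc1cc(F)cc(-[c:6]2[s:8][n:2][c:1](C3OCCO3)[n:4]2)c1`. C1-N4 is a new bond, and S8-C6 is a new bond. S8, N2, C1, N4 and C6 end up linked in one ring. In the product that new ring has five members, with the oxygen-containing ring on one of its carbons and the fluorinated benzene ring on the other.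

As drawn, from left to right, this step is a 1,3-dipolar cycloaddition of a nitrile sulfide to a cyano group.

How high is the climb from the separated molecules to the saddle point, and which of several correct numbers is meant by the barrier? The level is ωB97M-V/def2-TZVP//B3LYP-D3(BJ)/def2-SVP in the gas phase, the energies are given in electronic energy and a barrier is counted from the separated molecules, unless something else is named. On this basis the calculation finds a barrier that comes to 4.9 kcal/mol above the separated molecules, in electronic energy at ωB97M-V/def2-TZVP//B3LYP-D3(BJ)/def2-SVP in the gas phase. What happens as each further term enters? Zero-point energy brings a barrier that comes to 5.6 kcal/mol above the separated molecules, in electronic energy with zero-point energy at ωB97M-V/def2-TZVP//B3LYP-D3(BJ)/def2-SVP in the gas phase. Enthalpy comes next, with a barrier that comes to 5.4 kcal/mol above the separated molecules, in enthalpy at ωB97M-V/def2-TZVP//B3LYP-D3(BJ)/def2-SVP in the gas phase. For free energy, the harmonic treatment yields a barrier that comes to 18.3 kcal/mol above the separated molecules, in free energy (harmonic, 1 atm) at ωB97M-V/def2-TZVP//B3LYP-D3(BJ)/def2-SVP in the gas phase. The treatment of low modes after Grimme places the entropy of each vibration between that of a harmonic oscillator and that of a free rotor, closer to the rotor the softer the vibration, while zero-point energy and enthalpy stay harmonic. With this treatment the saddle point stands at a barrier that comes to 19.4 kcal/mol above the separated molecules, in free energy (low modes after Grimme, 1 atm) at ωB97M-V/def2-TZVP//B3LYP-D3(BJ)/def2-SVP in the gas phase. The standard state is the remaining choice. In the harmonic treatment, the molar standard state leads to a barrier that comes to 16.4 kcal/mol above the separated molecules, in free energy (harmonic, 1 M) at ωB97M-V/def2-TZVP//B3LYP-D3(BJ)/def2-SVP in the gas phase. With low modes after Grimme, the same standard state leads to a barrier that comes to 17.5 kcal/mol above the separated molecules, in free energy (low modes after Grimme, 1 M) at ωB97M-V/def2-TZVP//B3LYP-D3(BJ)/def2-SVP in the gas phase.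

Where does the step lead once the new ring has closed? The step has a reaction energy that comes to -54.2 kcal/mol between the minima at the two ends of the path, in electronic energy at ωB97M-V/def2-TZVP//B3LYP-D3(BJ)/def2-SVP in the gas phase. The geometry level gives a reaction energy that comes to -48.3 kcal/mol between the minima at the two ends of the path, in electronic energy at B3LYP-D3(BJ)/def2-SVP in the gas phase.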